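`C=C[N:3]=[N+:1]=[N-:4].CC[C:9]#[C:8]C(=O)OC`

Start with the groups at the reacting atoms: a vinyl group on N3, an ethyl group on C9, a methyl ester group on C8, and nothing beyond N1 on N4, all in `C=C[N:3]=[N+:1]=[N-:4].CC[C:9]#[C:8]C(=O)OC>>C=C[n:3]1[n:1][n:4][c:8](C(=O)OC)[c:9]1CC`. As drawn, from left to right, this step is a 1,3-dipolar cycloaddition of an azide to an alkyne.

Left side, two molecules. The azide is a chain of three nitrogens, N3, N1 and N4, with N3 as the one attached to carbon; as drawn, N1 carries the formal plus charge and N4 the formal minus charge. The alkyne has C9 and C8 joined by a triple bond, and neither of these two carbons bears a hydrogen. Right side, one neutral molecule with no formal charges: a five-membered ring of three nitrogens and two carbons, running N3, N1, N4, C8, C9 and back to N3. New on the product side are N3-C9 and N4-C8. The ethyl-bearing carbon ends up bonded to the vinyl-bearing nitrogen, and the ester-bearing carbon to the nitrogen with no substituent. No bond is gone outright. C9-C8 is a triple bond in the alkyne and a ring bond in the product. N3-N1 drops to a single bond.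

Each reaction energy is taken between the separate, relaxed molecules of the two sides; all energies are electronic energies in the gas phase; only the level of the energy changes: the geometries are those of B3LYP-D3(BJ)/def2-SVP. This step's reaction energy reads -75.4 kcal/mol at B3LYP-D3(BJ)/def2-SVP and -67.2 kcal/mol at B3LYP-D3(BJ)/def2-TZVP; that is a shift of +8.2 kcal/mol. In this class, with 427 steps counted, the median shift is +8.2 kcal/mol, with eight of ten between +7.1 kcal/mol and +9.3 kcal/mol; among those counted, this step lies inside that span. With a further step of this class in hand, add 8.2 kcal/mol to its reaction energy at B3LYP-D3(BJ)/def2-SVP to estimate the one at B3LYP-D3(BJ)/def2-TZVP, with a margin of 1.1 kcal/mol, that span's farthest reach from its median; the margin is on the shift between the two levels alone, not on how accurate either level is. On this step -75.4 kcal/mol plus 8.2 kcal/mol gives -67.2 kcal/mol, which is the value computed at B3LYP-D3(BJ)/def2-TZVP to the tenth.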